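On the alkene `[CH2:6]=[C:3](C)SC`, the two carbons of the double bond carry different groups as drawn: C3 bears a methyl group and a methylthio group, attached through sulfur, and C6 is a terminal methylene with two hydrogens. The other molecule, `[CH2:1]=[N+:2]=[N-:9]`, is diazomethane, with two hydrogens as the only substituents on its carbon C1. Its chain runs from C1 through the central nitrogen N2 to the terminal nitrogen N9. N2 bears a formal positive charge and N9 a formal negative charge.

The reaction is `[CH2:1]=[N+:2]=[N-:9].CS[C:3](C)=[CH2:6]>>CS[C@@:3]1(C)[N:9]=[N:2][CH2:1][CH2:6]1`. The two molecules join at both ends of the diazomethane chain: the new bond C1-C6 forms between the diazo carbon and the methylene end of the alkene, and the new bond N9-C3 forms between the terminal nitrogen and the substituted alkene carbon. In the same step, C1-N2 drops to a single bond and C6-C3 drops to a single bond.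

The product `CS[C@:3]1(C)[CH2:6][CH2:1][N:2]=[N:9]1` is a pyrazoline, a five-membered ring of three carbons and two nitrogens, and the ring runs C3, N9, N2, C1, C6. The two nitrogens are neighbours in the ring, drawn with a double bond between them, and the formal charges of diazomethane are gone. C1 and C6 are now ring methylene groups, each with two hydrogens. The methyl and methylthio groups both remain on C3, which is the ring carbon bonded to N9. C3 now has four different neighbours, namely the methyl carbon, sulfur, N9 and C6, and it is a stereocentre, drawn here as one enantiomer. The sulfur keeps its own methyl group and its bond to C3.

A card of this reaction's class is counted over 55 reactions that we have computed ourselves, each with a path that joins its two ends; each is, as drawn, a 1,3-dipolar cycloaddition of a diazo compound to an alkene; all of them are computed here along the path that bonds the substituted carbon of the alkene to the nitrogen end of the dipole, pair a diazo compound with a 1,1-disubstituted alkene, and vary in the group on the diazo carbon and in the second group on the carbon that bears a methyl group. Energies are electronic energies at ωB97M-V/def2-TZVP//B3LYP-D3(BJ)/def2-SVP in the gas phase; a barrier counts from the separated molecules. From 11.4 kcal/mol to 22.4 kcal/mol run the middle eight tenths of the card's barriers; the median of all is 16.9 kcal/mol. As an estimate for a member left out, the median of the others has a mean absolute error of 3.8 kcal/mol; for 31% of the members it lies within two kcal/mol. Made without this reaction, the estimate is 16.9 kcal/mol. Computed for this reaction itself, the barrier is 16.6 kcal/mol. That lies inside the span of the card's middle eight tenths. The estimate came out 0.3 kcal/mol too high, a miss smaller than the card's mean error of 3.8 kcal/mol. At the saddle point, for C1-C6 the card's middle eight tenths run from 2.11 Å to 2.24 Å, the card's estimate is 2.19 Å, the calculated length 2.20 Å; for N9-C3 the card's middle eight tenths run from 2.21 Å to 2.47 Å, the card's estimate is 2.32 Å, the calculated length 2.40 Å. The saddle point is early, judged by how far the bond changes have come.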